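Question: for the fragmentation `O=[C:1]([CH3:2])[C@@H:9]1[NH:6][CH2:3]1>>O=[C:1]=[CH:9][CH3:2].[NH:6]=[CH2:3]`, which bonds change, and what barrier and reaction energy does each level of theory give for the same saddle point?

Answer. The bonds come from the labelled structures. In the reactant `O=[C:1]([CH3:2])[C@@H:9]1[NH:6][CH2:3]1` the carbonyl carbon C1 carries the methyl carbon C2 and the ring carbon C9. C9 belongs to a three-membered ring with N6 and C3. The products are `O=[C:1]=[CH:9][CH3:2]` and `[NH:6]=[CH2:3]`. In the products the methyl group stands on C9, so C2-C1 breaks and C2-C9 forms. The ring has to open at two places: C9-C3 breaks and C9-N6 breaks. What is left of the ring is the pair C3 and N6, and C3-N6 rises to a double bond. On the other fragment C1-C9 rises to a double bond. One bond forms and three bonds break in the same step, and two molecules leave where one went in.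

How high is the saddle point for such a step, and where do the products lie against the reactant? Before any energy, the convention: the level is B3LYP-D3(BJ)/def2-SVP in the gas phase and the energies are given in electronic energy, unless something else is named; a barrier is counted from the minimum at the reactant end of the path. The saddle point and the minima on both sides of it were optimised at that level, and every other level named below is a single point on those structures.

At the geometry's own level the calculation finds a barrier of 81.0 kcal/mol in electronic energy above the minimum at the reactant end of the path at B3LYP-D3(BJ)/def2-SVP in the gas phase. For the products it yields a reaction energy in electronic energy between the minima at the two ends of the path at B3LYP-D3(BJ)/def2-SVP in the gas phase that comes to 17.0 kcal/mol.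

What is left when the dispersion term is taken out and the basis set is kept? The answer is a barrier of 81.2 kcal/mol in electronic energy above the minimum at the reactant end of the path at B3LYP/def2-SVP//B3LYP-D3(BJ)/def2-SVP in the gas phase. As for the shift, set against B3LYP-D3(BJ)/def2-SVP, B3LYP/def2-SVP//B3LYP-D3(BJ)/def2-SVP moves the barrier, counted from the minimum at the reactant end of the path, by 0.2 kcal/mol, which counts as about the same, both in electronic energy in the gas phase. The products then come with a reaction energy in electronic energy between the minima at the two ends of the path at B3LYP/def2-SVP//B3LYP-D3(BJ)/def2-SVP in the gas phase that comes to 15.2 kcal/mol.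

Next come the two levels with the triple-zeta basis set. The one taken up here has a barrier of 84.7 kcal/mol in electronic energy above the minimum at the reactant end of the path at M06-2X/def2-TZVP//B3LYP-D3(BJ)/def2-SVP in the gas phase. Here set against B3LYP-D3(BJ)/def2-SVP, M06-2X/def2-TZVP//B3LYP-D3(BJ)/def2-SVP raises the barrier, counted from the minimum at the reactant end of the path, by 3.8 kcal/mol, both in electronic energy in the gas phase. Its single points on the two minima lead to a reaction energy in electronic energy between the minima at the two ends of the path at M06-2X/def2-TZVP//B3LYP-D3(BJ)/def2-SVP in the gas phase that comes to 20.8 kcal/mol.

The remaining level comes with a barrier of 81.2 kcal/mol in electronic energy above the minimum at the reactant end of the path at ωB97M-V/def2-TZVP//B3LYP-D3(BJ)/def2-SVP in the gas phase. Its value for the products is a reaction energy in electronic energy between the minima at the two ends of the path at ωB97M-V/def2-TZVP//B3LYP-D3(BJ)/def2-SVP in the gas phase that comes to 18.7 kcal/mol. For the shift of this level, set against B3LYP-D3(BJ)/def2-SVP, ωB97M-V/def2-TZVP//B3LYP-D3(BJ)/def2-SVP moves the barrier, counted from the minimum at the reactant end of the path, by 0.2 kcal/mol, which counts as about the same, both in electronic energy in the gas phase.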